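Question: from one reactant, which bonds change on each of two rival channels, how far have they come at each saddle point, and how do the two barriers compare?

The reactant is `[H]/N=[CH:1]/[C:3](=C)[N:9]=[C:5](C)[CH3:6]`. Its carbon C3 bears a terminal methylene group, the imine carbon C1 and the nitrogen N9. N9 is doubly bonded to C5, and C5 bears two methyl groups. One of these methyl carbons is C6, and H6 is one of its hydrogens. C1 carries one hydrogen and is doubly bonded to a nitrogen that itself carries a hydrogen.

Channel 2, written with labels, is `[H]/N=[CH:1]/[C:3](=C)[N:9]=[C:5](C)C>>[H]/N=[CH:1]/[N+:9](=[C:5](C)C)[C-:3]=C`. Here C1-N9 forms and C3-C1 breaks, and the reacting atoms form a ring of three atoms at the transition state. The product is one molecule, drawn with a positive formal charge on N9 and a negative one on C3.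

Channel 1 is `[H]/N=[CH:1]/[C:3](=C)[N:9]=[C:5](C)[CH3:6]>>C=[C:3]=[N:9][C:5](C)=[CH2:6].N=[CH2:1]`. Here C1-H6 forms, while C6-H6 and C3-C1 break. As drawn, C6-C5 rises to a double bond, C5-N9 drops to a single bond and C3-N9 rises to a double bond. The reacting atoms form a ring of six atoms at the transition state, and the product side holds two neutral molecules, `C=C=NC(=C)C` and `C=N`.

The forecaster reasoned that channel 1 moves its electrons around a six-membered ring and gives two neutral closed-shell products, which should keep its barrier moderate. The forecaster argued that the charge-separated product of channel 2 would be very costly with no solvent to compensate. It reasoned that a carbanion on a vinyl carbon would have nothing to carry its charge, which is probably mistaken here: the product is an ylide, in which the adjacent iminium group stabilises the charge on C3. The forecaster judged that channel 1 would therefore have the decidedly lower barrier.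

For everything that comes next, energies are given in electronic energy at B3LYP-D3/TZVP in the gas phase, unless something else is named, and a barrier is counted from the reactant as the data set optimised it on its own. The energies are the RGD1 data set's own, at B3LYP-D3/TZVP; the set assigned each saddle point to its reaction with a trained classifier and reports no path followed from any of them at a DFT level; bond orders and charges are ours, at B3LYP-D3(BJ)/def2-SVP on the data set's geometries. On which barrier lies below the other: the blind forecast that channel 1 would have the lower barrier holds: the barrier in electronic energy at B3LYP-D3/TZVP in the gas phase (above the reactant as the data set optimised it on its own) on channel 1, 76.4 kcal/mol, is lower than that on channel 2, 78.8 kcal/mol. As to the size of the gap, the blind forecast of 22.0 kcal/mol for the gap by which channel 1 would lie below the other, both barriers taken in electronic energy at B3LYP-D3/TZVP in the gas phase (above the reactant as the data set optimised it on its own), came out 19.6 kcal/mol too large. Side by side, the barrier in electronic energy at B3LYP-D3/TZVP in the gas phase (above the reactant as the data set optimised it on its own) of channel 2 lies 2.4 kcal/mol above that of channel 1, and channel 1 and channel 2 lie too close to name a winner.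

What sets the two saddle points apart is read from bond orders: by bond order is meant the Wiberg bond order in the IAO basis, by charge the IAO charge, at B3LYP-D3(BJ)/def2-SVP on the data set's geometries. On channel 2, C1-N9 has made 70% of its change in bond order at the transition state of channel 2, and C3-C1 has made 44% of its change in bond order. At the transition state of channel 2, C1-N9 is further along than C3-C1, and the transition state of channel 2 is central.

On channel 1 three bonds are asked about. For the two bonds to hydrogen, C1-H6 has made 68% of its change in bond order at the transition state of channel 1, and C6-H6 has made 73% of its change in bond order. For the carbon-carbon bond, C3-C1 has made 51% of its change in bond order. At the transition state of channel 1, C1-H6 is further along than C3-C1, and at the transition state of channel 1, C6-H6 is further along than C3-C1. Overall, the transition state of channel 1 is late.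

The product sides remain: the reaction energy in electronic energy at B3LYP-D3/TZVP in the gas phase (between the molecules of the two sides, each as the data set optimised it on its own) on channel 2, 57.3 kcal/mol, is higher than that on channel 1, 36.0 kcal/mol.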